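The question: in the step `CCC[C:8]#[N+:1][S-:3].c1cc([CH:9]=[CH2:5])cs1>>CCC[C:8]1=[N:1][S:3][CH2:5][C@@H:9]1c1ccsc1`, which bonds change, how far has each come at the transition state, and how high is the barrier?

On the left, a propyl group sits on C8, which is triply bonded to N1; N1 bears a formal positive charge and is bonded to S3, which bears a formal negative charge. A thiophene ring sits on C9, which is doubly bonded to C5, and C5 is an unsubstituted methylene end. The step drawn here, read from left to right, is a 1,3-dipolar cycloaddition of a nitrile sulfide to an alkene. Partner A is `CCC[C:8]#[N+:1][S-:3]`, which bears N1, S3 and C8, and partner B is `[CH2:5]=[CH:9]c1ccsc1`, which bears C5 and C9.

Two bonds form, C8-C9 and S3-C5. C9-C5 drops to a single bond, and C8-N1, drawn triple on the left, stands as a double bond on the right. The product is a five-membered ring.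

The forecaster reasoned that the sulfur end of the dipole was negatively charged and polarizable. It thought that S3 would begin its bond to the unsubstituted terminus C5 first. The carbon-carbon bond to the substituted C9 should lag. The forecaster judged that the carbon-sulfur distance would be the longer one in absolute terms, but that this bond would be the further along relative to its final value. The forecaster reasoned that a reactive dipole and a strongly exothermic step should keep the barrier down.

Now the transition state. The optimised structure has 2.25 Å for C8-C9 and 2.62 Å for S3-C5 at the transition state. The forecast of 2.35 Å for C8-C9 was 0.10 Å too long, which counts as a hit. Concerning the carbon-sulfur contact, the forecast of 2.45 Å for S3-C5 was 0.17 Å too short. At the other end of the path stand C8-C9 at 1.54 Å at the product end of the path and S3-C5 at 1.85 Å.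

How far has each bond come? By bond order is meant the Wiberg bond order in the IAO basis, by charge the IAO charge, at B3LYP-D3(BJ)/def2-SVP. The forming bonds show C8-C9 with a bond order of 0.28 at the transition state and S3-C5 with a bond order of 0.32, while the bonds already present in the partners show C8-N1 with a bond order of 2.18 and C9-C5 with a bond order of 1.57. C8-C9 has covered 29% of the way to its product bond order, and S3-C5 has covered 33% of the way to its product bond order. On the timing of the two bonds, the blind forecast that S3-C5 would be further along than C8-C9 at the transition state does not hold: S3-C5 and C8-C9 are about equally far along at the transition state. The calculation finds a synchronicity of 0.95 at the transition state. The path has a single stage, and this is an early transition state.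

Which partner gives electrons on the way there? Partner A has given up 0.05 e of charge at the transition state, and partner B has taken up 0.05 e of charge at the transition state.

That leaves the energies. The level is ωB97M-V/def2-TZVP//B3LYP-D3(BJ)/def2-SVP in the gas phase and the energies are given in electronic energy, unless something else is named; a barrier is counted from the complex of the two partners. The climb to the transition state is a barrier in electronic energy above the complex of the two partners at ωB97M-V/def2-TZVP//B3LYP-D3(BJ)/def2-SVP in the gas phase that comes to 15.2 kcal/mol. The blind forecast of 12.0 kcal/mol for the barrier in electronic energy above the complex of the two partners at ωB97M-V/def2-TZVP//B3LYP-D3(BJ)/def2-SVP in the gas phase was 3.2 kcal/mol too low. The step closes with a -39.8 kcal/mol reaction energy in electronic energy between the minima at the two ends of the path at ωB97M-V/def2-TZVP//B3LYP-D3(BJ)/def2-SVP in the gas phase.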